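Ethyl azide, `CC[N:3]=[N+:1]=[N-:7]`, is a chain of three nitrogens: the ethyl group sits on N3, N1 stands in the middle, and N7 at the open end carries no substituent. The alkene `C/[CH:2]=[CH:6]\[N+](=O)[O-]` offers two reacting carbons: C6 bears the nitro group, and C2 bears a methyl group. Each end of the azide can bond to either carbon, and two paths start from the same pair of molecules. On the nitro-bearing carbon at substituted nitrogen path, drawn as `CC[N:3]=[N+:1]=[N-:7].C/[CH:2]=[CH:6]\[N+](=O)[O-]>>CC[N:3]1[N:1]=[N:7][C@@H:2](C)[C@H:6]1[N+](=O)[O-]`, N3-C6 forms and N7-C2 forms. On the nitro-bearing carbon at terminal nitrogen path, drawn as `CC[N:3]=[N+:1]=[N-:7].C/[CH:2]=[CH:6]\[N+](=O)[O-]>>CC[N:3]1[N:1]=[N:7][C@H:6]([N+](=O)[O-])[C@@H:2]1C`, N3-C2 forms and N7-C6 forms. Two bonds form on each path, and the same atoms end up in a ring. The products `CC[N:3]1[N:1]=[N:7][C@@H:2](C)[C@H:6]1[N+](=O)[O-]` and `CC[N:3]1[N:1]=[N:7][C@H:6]([N+](=O)[O-])[C@@H:2]1C` are both rings of five atoms, three nitrogens and two carbons. On both paths N3-N1 drops to a single bond, and the carbon-carbon double bond drops to a single bond too. The products differ in their neighbours: in the one, the nitro-bearing carbon is bonded to the nitrogen with the ethyl group, and in the other, the methyl-bearing carbon is.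

The forecaster mistook N7 for the nucleophilic end of the azide, and N3 for the less nucleophilic end, whereas in an azide the nucleophilic end is the substituted nitrogen, here N3. It reasoned that the nitro group would drain density from the double bond and leave C2 as the electrophilic carbon. The forecaster expected that C6 would bear the charge built up by attack at C2. From its mistaken premise about the azide, it argued that the best pairing would put N7 on C2 and N3 on C6. The forecaster thought that the methyl group on C2 would add too little hindrance to override this electronic preference. On the same mistaken premise, it judged that the opposite pairing would mismatch both the orbital coefficients and the charge stabilization. The forecaster expected that the nitro-bearing carbon at substituted nitrogen path would have the lower barrier, and it expected a clear margin between the two barriers.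

Unless something else is named, an energy here is an electronic energy at ωB97M-V/def2-TZVP on geometries from B3LYP-D3(BJ)/def2-SVP in the gas phase, and a barrier is counted from the separated molecules. The blind forecast that the nitro-bearing carbon at substituted nitrogen path would have the lower barrier does not hold: the barrier in electronic energy above the separated molecules at ωB97M-V/def2-TZVP//B3LYP-D3(BJ)/def2-SVP in the gas phase on the nitro-bearing carbon at substituted nitrogen path, 17.6 kcal/mol, is higher than that on the nitro-bearing carbon at terminal nitrogen path, 16.5 kcal/mol. On the size of the gap, the blind forecast of 4.0 kcal/mol for the gap by which the nitro-bearing carbon at substituted nitrogen path would lie below the other, both barriers taken in electronic energy above the separated molecules at ωB97M-V/def2-TZVP//B3LYP-D3(BJ)/def2-SVP in the gas phase, came out 5.1 kcal/mol too large.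

What do the two saddle points look like? In each of them the reacting atoms form a ring of five atoms. Bond orders are Wiberg bond orders in the IAO basis and charges are IAO charges, at B3LYP-D3(BJ)/def2-SVP. Taking the new bonds of each path in turn, N3-C6 at the transition state of the nitro-bearing carbon at substituted nitrogen path, 2.12 Å, is longer than N7-C2, 2.02 Å. On the other path, N3-C2 at the transition state of the nitro-bearing carbon at terminal nitrogen path, 2.06 Å, is shorter than N7-C6, 2.19 Å. As for the position of these saddle points along the reaction, the transition state is early in both paths.

Set side by side, the barrier in electronic energy above the separated molecules at ωB97M-V/def2-TZVP//B3LYP-D3(BJ)/def2-SVP in the gas phase of the nitro-bearing carbon at terminal nitrogen path lies 1.1 kcal/mol below that of the nitro-bearing carbon at substituted nitrogen path. At ωB97M-V/def2-TZVP, the nitro-bearing carbon at terminal nitrogen path is favoured over the nitro-bearing carbon at substituted nitrogen path, of the paths computed. The levels tried are split on this verdict: only some of them name the same path.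

What separates the two saddle points in charge? At the substituted end of the azide, the charge on N3 at the transition state of the nitro-bearing carbon at substituted nitrogen path, -0.17 e, and that at the transition state of the nitro-bearing carbon at terminal nitrogen path, -0.18 e, are about the same. At the open end of the azide, the charge on N7 at the transition state of the nitro-bearing carbon at substituted nitrogen path, -0.17 e, is more negative than that at the transition state of the nitro-bearing carbon at terminal nitrogen path, -0.14 e. The two alkene carbons of the nitro-bearing carbon at substituted nitrogen path carry -0.09 e on C6 at the transition state of the nitro-bearing carbon at substituted nitrogen path and -0.10 e on C2. Those of the nitro-bearing carbon at terminal nitrogen path carry -0.07 e on C2 at the transition state of the nitro-bearing carbon at terminal nitrogen path and -0.14 e on C6.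

The two rings as products come next: the reaction energy in electronic energy between the separate, relaxed molecules of the two sides at ωB97M-V/def2-TZVP//B3LYP-D3(BJ)/def2-SVP in the gas phase on the nitro-bearing carbon at terminal nitrogen path, -30.8 kcal/mol, is higher than that on the nitro-bearing carbon at substituted nitrogen path, -35.2 kcal/mol. At the level of the geometries, the barrier in electronic energy above the separated molecules at B3LYP-D3(BJ)/def2-SVP in the gas phase on the nitro-bearing carbon at substituted nitrogen path, 10.8 kcal/mol, and that on the nitro-bearing carbon at terminal nitrogen path, 11.1 kcal/mol, are about the same.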